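The chlorinated fused rings stay the same on both sides of the step. A hydroxyl sits on a ring nitrogen there, flanked by two ring carbonyls, and it stays put too. The pyrrole stays attached through its nitrogen. On the metal, the methylsulfonyl group stays on its nitrogen, and the ring with its methyl and isopropyl groups stays in place. I write the step out: `O=c1[nH]c2cc(Cl)c(-n3ccc([CH:5]=[O:3])c3)cc2c(=O)n1O.[RuH:4]1<-2<-3<-4<-5<-6(<-[cH]7[c]6(C)[cH]5[cH]2[c]3(C(C)C)[cH]74)<-[NH2:6]CC[N]1S(=O)(=O)C>>O=c1[nH]c2cc(Cl)c(-n3ccc([CH2:5][OH:3])c3)cc2c(=O)n1O.[Ru:4]<-1<-2<-3<-4<-56(<-[c]7(C)[cH]5[cH]4[c]1([cH]2[cH]37)C(C)C)[N](S(=O)(=O)C)CC[NH:6]6`.

What happens here is the reduction of a carbonyl group by a ruthenium hydride and the amine bound beside it. I have one source for the shapes and energies. The coordinates and energies rest on OrbMol v2 (a neural network potential). Now I read the drawing, atom by atom. An arrow shows a ligand atom that lends electrons to the metal, and arrows from neighbouring carbons stand for one side-on hold. The ligands of Ru4 at the start include cymene and a mesylated ethylenediamine. Before the step, H4 sits on Ru4 and H6 sits on N6, while C5-O3 is the carbonyl carried by the pyrrole. By the drawing, C5-H4 and O3-H6 form, and Ru4-H4 and N6-H6 break. After the step, the pyrrole carries a hydroxymethyl group, and N6 remains on Ru4.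

The drawing leaves me some questions. Do the partners stay together before the step and after it? At the start and at the end the two drawn molecules make up a single complex. How do they face each other? In the arrangement computed, the aromatic ring on C5 points away from the ring ligand of Ru4. What can I say about the shape at each of the three points? Bond lengths at the start and the end are left out, as too few were checked. I turn to the saddle point and follow H4 first. At the saddle point C5-H4 reads 1.24 Å, and Ru4-H4 is 1.89 Å at the transition state. Then I follow H6. O3-H6 is 1.29 Å at the transition state, and N6-H6 measures 1.21 Å in the transition state. I look at the atoms that hold the hydrogens in line. The angle Ru4-H4-C5 is 144° at the saddle, and the angle N6-H6-O3 measures 163° at the transition state. I check the frame as well. O3-C5 is 1.33 Å in the transition structure, and Ru4-N6 reads 2.08 Å at the saddle point.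

Do the two hydrogens travel together? The hydride is across at the saddle point, and what remains is the move of the proton. Is there one saddle point or two? A stop on the way, at an ion pair in which only the hydride has moved, is not ruled out by this method, and it would mean a second saddle point. I note what stands behind these shapes. OrbMol v2 stands in for ωB97M-V/def2-TZVPD. Then I turn to the energies. The scale is gas-phase electronic energy, from the starting minimum; a small network taught on like steps at ωB97M-V/def2-TZVPD adjusted the electronic energies and left the geometries unchanged. The path climbs to a saddle point 23.6 kcal/mol above the start. Just one starting conformer and arrangement of the partners was followed. The end lies 4.0 kcal/mol above the start. I also write down a return barrier of 19.6 kcal/mol. The electronic energies hold no zero-point energy, while a hydrogen moves in this step. Only this step of the cycle was computed.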